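A: Start at the reactant end, every bond as drawn: `N[C:6](O)([N:9]=[C:7]=O)[CH2:1][OH:4]`. C6 is a carbon with four different neighbours: an amino group, a hydroxyl group, the isocyanate nitrogen N9 and the hydroxymethyl carbon C1. C1 bears O4, and O4 bears H4.

B: And the products?

A: `N[C:6]1(O)[C:7](=O)[NH:9]1` and `[O:4]=[CH2:1]`. The whole change is `N[C:6](O)([N:9]=[C:7]=O)[CH2:1][OH:4]>>N[C:6]1(O)[C:7](=O)[NH:9]1.[O:4]=[CH2:1]`. The hydroxymethyl arm leaves as formaldehyde. What stays is a ring of three atoms, C6, C7 and N9, with the carbonyl oxygen kept on C7.

B: Then list the bonds.

A: C6-C7 forms and N9-H4 forms. C6-C1 breaks and O4-H4 breaks. C1-O4 rises to a double bond, and N9-C7 drops to a single bond.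

B: The reacting atoms H4, O4, C1, C6, C7 and N9 make a ring of six at the transition state. My questions are these. Where on the path does the transition state lie? Does the hydrogen move along with the ring closure, or do these two events come apart? And how high is the climb?

A: Two conventions before any number. On bonding, by bond order is meant the Wiberg bond order in the IAO basis. On energy, energies are given in electronic energy at B3LYP-D3(BJ)/def2-SVP in the gas phase, unless something else is named, and a barrier is counted from the minimum at the reactant end of the path.

B: Fine. Pick a point in the opening part of the stretch and look at H4 between O4 and N9, and at C1 on C6.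

A: There, at 26% of the stretch of the path in which the bonds change the electronic energy at B3LYP-D3(BJ)/def2-SVP in the gas phase is 35.1 kcal/mol above the minimum at the reactant end of the path, with C6-C7 at 2.27 Å (bond order 0.04), N9-H4 at 1.65 Å (0.13), C6-C1 at 1.90 Å (0.82), O4-H4 at 0.99 Å (0.74).

B: Next I want to see the same four contacts at the top. Where is the top?

A: The calculation finds that the transition state comes at 72% of the stretch of the path in which the bonds change. Look at C6-C7 against the two bonds to H4: at 72% of the stretch of the path in which the bonds change the electronic energy at B3LYP-D3(BJ)/def2-SVP in the gas phase is 89.8 kcal/mol above the minimum at the reactant end of the path, with C6-C7 at 1.92 Å (bond order 0.41), N9-H4 at 1.07 Å (0.71), C6-C1 at 2.36 Å (0.25), O4-H4 at 1.63 Å (0.14).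

B: How does the calculation class that position?

A: By its own measure, judged by how far the bond changes have come, the transition state is late.

B: Now the sequence. What about the two bonds to H4, one against the other?

A: For that pair, along the path O4-H4 and N9-H4 change together.

B: And the ring closure against the hydrogen's arrival on nitrogen?

A: Along the path C6-C7 lags behind N9-H4.

B: Is there any intermediate stop between these events?

A: On that, the path has a single stage.

B: Then the height of the climb.

A: The path itself has a barrier of 89.8 kcal/mol in electronic energy above the minimum at the reactant end of the path at B3LYP-D3(BJ)/def2-SVP in the gas phase.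

B: And with the second functional on the same geometries?

A: That single-point treatment yields a barrier of 97.4 kcal/mol in electronic energy above the minimum at the reactant end of the path at ωB97M-V/def2-TZVP//B3LYP-D3(BJ)/def2-SVP in the gas phase.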